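`CO[C:8](C)=[C:1]=O.CC(C)(C)[CH:4]=[O:5]`

What does this step join, which bonds are new and which are gone, and how does it stand in its class?

On one reactant, C8 carries a methoxy group and a methyl group and is double-bonded to C1, which bears a terminal oxygen by a second double bond. On the other, C4 carries a tert-butyl group and one hydrogen and is double-bonded to O5. The reaction as drawn is `CO[C:8](C)=[C:1]=O.CC(C)(C)[CH:4]=[O:5]>>CO[C@:8]1(C)[C:1](=O)[O:5][C@H:4]1C(C)(C)C`. As drawn, from left to right, this step is a [2+2] cycloaddition of a ketene with a carbonyl compound to a beta-lactone.

The left side holds two separate molecules, the ketene `CO[C:8](C)=[C:1]=O` and the aldehyde `CC(C)(C)[CH:4]=[O:5]`; the right side holds one molecule, the beta-lactone `CO[C@:8]1(C)[C:1](=O)[O:5][C@H:4]1C(C)(C)C`. That product has a four-membered ring. Two bonds form: C8-C4 joins the ketene carbon bearing the methoxy group to the aldehyde carbon, and C1-O5 joins the central ketene carbon to the aldehyde oxygen. C8-C1 drops to a single bond, and C4-O5 drops to a single bond. In the product, C1 is the lactone carbonyl carbon, and C8 and C4 are stereocentres, each with its configuration drawn.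

Reaction energies are differences between the separate, relaxed molecules of the two sides; electronic energies in the gas phase are used throughout; the two levels differ in how the energy is computed, not in the structures: the geometries are those of B3LYP-D3(BJ)/def2-SVP. This step's reaction energy reads -38.0 kcal/mol at M06-2X/def2-TZVP and -40.4 kcal/mol at ωB97M-V/def2-TZVP, a shift of -2.4 kcal/mol. Among the 383 steps counted for this class, the shift has its median at -1.7 kcal/mol; -2.2 kcal/mol to -1.2 kcal/mol holds eight of ten; this step, one of those counted, lies under that span. Given a further step of the class, the class's rule gives that step's reaction energy at ωB97M-V/def2-TZVP as the one at M06-2X/def2-TZVP less 1.7 kcal/mol, allowing 0.5 kcal/mol (how far that span reaches from its median); that margin is on the change of level alone. Applied to this step, the rule turns -38.0 kcal/mol into -39.7 kcal/mol (less 1.7 kcal/mol); the calculation at ωB97M-V/def2-TZVP has -40.4 kcal/mol; the two values lie 0.7 kcal/mol apart, outside the margin.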